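`C[C:1]1=[CH:5][CH2:7][C:9](c2ccccc2Cl)=[CH:3][CH2:11]1`

A methyl group on C1 and a chlorophenyl group on C9, its chlorine ortho to the ring junction, stand next to the reacting carbons in `C[C:1]1=[CH:5][CH2:7][C:9](c2ccccc2Cl)=[CH:3][CH2:11]1>>C[c:1]1[cH:5][cH:7][c:9](-c2ccccc2Cl)[cH:3][cH:11]1.[H][H]`. The step drawn here, read from left to right, is a loss of dihydrogen from a cyclohexa-1,4-diene to an arene. The reactant `C[C:1]1=[CH:5][CH2:7][C:9](c2ccccc2Cl)=[CH:3][CH2:11]1` has a six-membered carbocycle with two methylene carbons, C7 and C11, opposite each other in the ring. C7 lies between C5, which bears one hydrogen, and the aryl-bearing C9; C11 lies between C3, which also bears one hydrogen, and the methyl-bearing C1. The drawn double bonds are C5-C1 and C3-C9. One hydrogen from each methylene carbon is lost: C7-H7 and C11-H11 break, and H7-H11 forms, giving the dihydrogen `[H][H]`. In the product `C[c:1]1[cH:5][cH:7][c:9](-c2ccccc2Cl)[cH:3][cH:11]1`, C7 and C11 are ring carbons with one hydrogen each. C7-C5, C7-C9, C1-C11 and C11-C3, drawn single in the diene, gain double-bond character, and C5-C1 and C3-C9, drawn double in the diene, become ring bonds of the arene. The structures are the gas-phase ones throughout, and a solvent model is laid on them in single-point calculations; each barrier stands above the reactant at its lowest located minimum; the level is B3LYP-D3(BJ)/def2-SVP throughout, and the kind of energy is electronic. From the gas phase to a conductor-like polarizable continuum model of acetonitrile this step's barrier goes from 46.3 kcal/mol to 45.9 kcal/mol, and the shift is -0.4 kcal/mol. Among the steps counted for the class, 117 in all, the shifts centre on a median of -0.3 kcal/mol, with eight of ten inside -0.5 kcal/mol to -0.1 kcal/mol; this step, itself counted, lies within that span. For a further step that belongs to this class, the barrier in the gas phase less 0.3 kcal/mol serves as the estimate of the one in the conductor-like model of acetonitrile, in most cases within 0.2 kcal/mol, the span's greatest distance from the median; the margin takes up the spread of the shift: how near a continuum model comes to a real solvent is another matter; with 0.2 kcal/mol of margin on 0.3 kcal/mol, eight cases of ten share the sign of the shift, while its size runs from -0.5 kcal/mol to -0.1 kcal/mol. On the present step 46.3 kcal/mol less 0.3 kcal/mol comes out at 46.0 kcal/mol, and the calculation in the conductor-like model of acetonitrile has 45.9 kcal/mol; the gap, 0.1 kcal/mol, lies inside the margin; without the 0.3 kcal/mol of the rule the gap is 0.4 kcal/mol.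

How often such an estimate holds was counted on some computed cases of the class; for further cases it may hold less often.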